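How high is the barrier for `C=[C:8]([CH3:6])[C:4](C)(C)[N:5]=O>>C=[C:8]=[C:4](C)C.O=[N:5][CH3:6]`, and how much does that number depend on the level of theory?

Good question, and we can take it slowly. Let us begin with the bonds that have to be made and broken. C6-N5 forms, C6-C8 and C4-N5 break, and C4-C8 rises to a double bond. You can trace this in the drawing. The methyl carbon C6 is bonded to C8 on the left and to N5 on the right. N5, with its oxygen, is attached to C4 on the left and parted from it on the right. One molecule becomes two.

At the saddle point the reacting atoms C4, N5, C6 and C8 form a ring of four atoms. That saddle point and the minima on both sides were optimised at B3LYP-D3(BJ)/def2-SVP. That is the geometry's own level, and every other level in this answer is a single point on those structures.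

Two things are open. How high is the climb at the geometry's own level? And what do the other levels give for this one saddle point?

We need a convention before any energy: energies are given in electronic energy at B3LYP-D3(BJ)/def2-SVP in the gas phase, unless something else is named, and a barrier is counted from the minimum at the reactant end of the path. The calculation finds a barrier in electronic energy above the minimum at the reactant end of the path at B3LYP-D3(BJ)/def2-SVP in the gas phase that comes to 75.2 kcal/mol. For the step as a whole it has a reaction energy of 31.5 kcal/mol in electronic energy between the minima at the two ends of the path at B3LYP-D3(BJ)/def2-SVP in the gas phase.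

Next comes a single point on the same structures, and it yields a barrier in electronic energy above the minimum at the reactant end of the path at B3LYP/def2-SVP//B3LYP-D3(BJ)/def2-SVP in the gas phase that comes to 74.5 kcal/mol. The step as a whole then shows a reaction energy of 28.6 kcal/mol in electronic energy between the minima at the two ends of the path at B3LYP/def2-SVP//B3LYP-D3(BJ)/def2-SVP in the gas phase. At B3LYP-D3(BJ)/def2-SVP, in electronic energy, the D3(BJ) dispersion term moves the barrier, counted from the minimum at the reactant end of the path, by 0.6 kcal/mol, which counts as about the same.

Now take another functional and another basis set, with the structures kept as they are. The single point at M06-2X/def2-TZVP comes out with a barrier in electronic energy above the minimum at the reactant end of the path at M06-2X/def2-TZVP//B3LYP-D3(BJ)/def2-SVP in the gas phase that comes to 83.6 kcal/mol. Across the whole step there is a reaction energy of 32.3 kcal/mol in electronic energy between the minima at the two ends of the path at M06-2X/def2-TZVP//B3LYP-D3(BJ)/def2-SVP in the gas phase. Set against B3LYP-D3(BJ)/def2-SVP, M06-2X/def2-TZVP//B3LYP-D3(BJ)/def2-SVP raises the barrier, counted from the minimum at the reactant end of the path, by 8.4 kcal/mol, both in electronic energy in the gas phase.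

The last single point, again on those structures, yields a barrier in electronic energy above the minimum at the reactant end of the path at ωB97M-V/def2-TZVP//B3LYP-D3(BJ)/def2-SVP in the gas phase that comes to 83.7 kcal/mol. The step as a whole has a reaction energy of 33.0 kcal/mol in electronic energy between the minima at the two ends of the path at ωB97M-V/def2-TZVP//B3LYP-D3(BJ)/def2-SVP in the gas phase. Set against B3LYP-D3(BJ)/def2-SVP, ωB97M-V/def2-TZVP//B3LYP-D3(BJ)/def2-SVP raises the barrier, counted from the minimum at the reactant end of the path, by 8.5 kcal/mol, both in electronic energy in the gas phase.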